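The step as drawn: `C[C@]1([C@@H](CC=C(C)C)O1)[C@@]1(OC(=O)CC[C@@]1(CCl)[OH:1])CO.[C:5](C)(=O)[n+:6]1ccn(c1)C.C(C)(=O)[O-:2]>>[C@]1(CO)([C@@](CCC(O1)=O)([O:1][C:5](C)=O)CCl)[C@]1(C)[C@@H](CC=C(C)C)O1.C(=O)(C)[OH:2].c1n(c[n:6]c1)C`

The forecaster saw the structures, the bonds that change, the method and what was asked, and no number. The forecaster's first thought was that the reactants should lie as a tightly bound ion pair in the gas phase. Acetate should start out strongly stabilized in that pair.

How high should the barrier be? The forecaster reasoned that reaching the transition state would need some reorganization of this pair. The forecaster thought that bringing O1 up to C5 would matter more, since it pictured O1 on a fully substituted ring carbon beside the chloromethyl group and a quaternary center. That should raise the barrier. The forecaster expected two things to work against this: a very strong electrophile at C5 and the cancellation of opposite charges.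

Where should H1 stand at the saddle point? The forecaster reasoned that acetate would be a considerably weaker base than a bare tertiary alkoxide in the gas phase. It reasoned that O1 would become a good nucleophile only once much of its proton had been removed. The forecaster thought that the growing bond to C5 would make O1 more acidic, which should favor transfer to acetate. The forecaster concluded that H1 should stand closer to O2 than to O1, with H1-O2 only slightly longer than a normal hydroxyl bond and O1-H1 stretched.

What does the calculation say? In the drawn structures, O1-C5 and H1-O2 form, while C5-N6 and O1-H1 break.

In kind, the step is an acyl transfer from an acyl imidazolium ion to an alcohol, with a carboxylate taking the proton.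

Both energies and geometries are those of a neural network potential, OrbMol v2. The potential stands in for ωB97M-V with def2-TZVPD. A small network taught on like steps at the potential's target DFT level adjusted the electronic energies and left the geometries unchanged. Barriers count from the path's first minimum, in gas-phase electronic energy; in that minimum the molecules lie together as a single complex.

How large is the barrier, then? The calculation puts the step at a 14.9 kcal/mol barrier. The blind guess of 14.0 kcal/mol for the barrier proved 0.9 kcal/mol too low. The barrier counts from a single conformer and arrangement of the partners, and a lower one may exist.

And the step as a whole? Here the calculation returns a reaction energy that comes to -12.5 kcal/mol between the minima at either end, where the products lie together as one complex.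

How far has the acetyl group moved between its two partners? GFN2-xTB supplied the Wiberg bond orders. The reactant has C5-N6 measuring 1.46 Å at the reactant end of the path. The saddle point shows C5-N6 measuring 1.55 Å in the transition structure and O1-C5 measuring 1.78 Å at the saddle. The product has O1-C5 at 1.35 Å at the path's end. In the same saddle point structure there is a bond order of 0.49 for O1-C5 in the transition structure beside a bond order of 0.77 for C5-N6.

What about the proton's new partner? The saddle point has a bond order of 0.71 for H1-O2. The product has H1-O2 of length 1.02 Å at the product end. In the optimised saddle point there is H1-O2 measuring 1.03 Å in the transition state. The guess of 1.08 Å for H1-O2 was 0.05 Å too long.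

One bond remains, the one H1 gives up. The saddle point has a bond order of 0.12 for O1-H1. The reactant has O1-H1 of length 1.00 Å at the path's start, and the saddle point has O1-H1 at 1.54 Å at the saddle. The forecast of 1.38 Å for O1-H1 turned out 0.16 Å too short. Zero-point energy is missing from the electronic energies, and a hydrogen moves in this step. Not drawn is a hydrogen bond at the end, from the former H1 to N6. At the end of this path the imidazole has left the carbon; a shallow tetrahedral adduct on the way is not ruled out at the reference level.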